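`c1(Nc2cc(Cl)ccc2)nc(nc2c1ncn2CC)[NH:2][C@H:6]1[CH2:4][CH2:8][C@H:1]([OH:9])[CH2:10][C@@H:5]1[NH2:7]`

The groups beside the moving ring are these: N2 on C6 links the ring to a purine bearing an ethyl group and a chlorophenylamino group, N7 on the neighbouring C5 is an amino group carrying H7, and O9 on C1 is a hydroxyl. C1 and C5 share the ring neighbour C10.

`c1(Nc2cc(Cl)ccc2)nc(nc2c1ncn2CC)[NH:2][C@H:6]1[CH2:4][CH2:8][C@H:1]([OH:9])[CH2:10][C@@H:5]1[NH2:7]`

The moving part is the ring C6-C4-C8-C1-C10-C5, and the purine stays attached throughout. No bond forms or breaks: this is a cyclohexane ring moving out of its chair. N2 on C6 is axial, O9 on C1 is axial and N7 on C5 is axial in the starting chair. The path starts from this chair, which need not be the lower one. The neural network potential OrbMol v2 supplied both energies and geometries.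

The forecaster, shown only the drawing and the motion, judged this an unusually strained chair: N2 and N7 stood on adjacent carbons and pointed to opposite faces, while O9 and N7 lay side by side on one face. It reasoned that this crowding cost energy but that, in the gas phase, the hydroxyl probably offset it by donating a hydrogen bond to N7, which locked that face. It took the unsubstituted ring as its yardstick and expected both the barrier and the end state to come out lower here, as distortion released some of the axial strain. It also thought that the twist-boat eased the repulsion at N2 and brought N2 and N7 out of their anti arrangement, perhaps allowing a new contact from the amine to a purine ring nitrogen. Against this, it reasoned, the twisting stretched or bent the hydroxyl-to-amine hydrogen bond at the transition state, which kept the barrier from dropping far. The twist-boat, it supposed, largely recovered that bond, with C1 and C5 staying close across C10. It committed to a barrier slightly below the parent value and an end state some way above the start.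

The potential mimics ωB97M-V with def2-TZVPD. Where does the ring go? A chair lies at the start and a twist-boat at the end. The ring's puckering amplitude goes from 0.55 Å in the chair to 0.57 Å at the saddle and to 0.76 Å in the twist-boat. The distance H7···O9 moves from 2.2 Å in the chair to 4.0 Å at the saddle and to 4.9 Å in the twist-boat. The guess that the twist-boat would largely recover a hydrogen bond between the hydroxyl and the amine did not hold. The zero is the starting minimum, in gas-phase electronic energy, save where noted. The path passes through a saddle point 12.8 kcal/mol above the start in electronic energy. The path was traced from one starting conformer. The same step carries a barrier of 12.7 kcal/mol in free energy at 298 K, Grimme's treatment of low modes. The guess for the barrier in electronic energy, 9.5 kcal/mol, turned out 3.3 kcal/mol too low. The second minimum sits 6.4 kcal/mol above the first in electronic energy. In free energy at 298 K, the end minus the start is 5.6 kcal/mol. The twist-boat then faces 6.4 kcal/mol in electronic energy for the reverse step. On the end minus the start in electronic energy the forecaster gave 4.0 kcal/mol, which is 2.4 kcal/mol too low. Other ways out of this chair, and the other chair, were not computed.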